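Which bonds have to be made, and which broken, to pass from the left side to the right side of `CC[CH:1]=[C:3]=O.CC[CH:8]=[C:7]=O>>CC[C@H:1]1[C:3](=O)[C@H:8](CC)[C:7]1=O`?

As drawn, from left to right, this step is a [2+2] cycloaddition of two ketenes to a cyclobutane-1,3-dione.

What stands on the left? Both reactants are one and the same ketene, labelled once as `CC[CH:1]=[C:3]=O` and once as `CC[CH:8]=[C:7]=O`. In the first molecule C1 is double-bonded to C3, and in the second C8 is double-bonded to C7. C3 and C7 are the carbons that also carry a doubly bonded oxygen.

What stands on the right? There is one molecule, `CC[C@H:1]1[C:3](=O)[C@H:8](CC)[C:7]1=O`, with a ring of four carbon atoms and two ketone groups.

Which bonds are new? C1-C7 forms, joining the ethyl-bearing carbon of the first ketene to the oxygen-bearing carbon of the second. C3-C8 forms as well, joining the oxygen-bearing carbon of the first ketene to the ethyl-bearing carbon of the second.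

Which bonds are gone? Each ketene loses one of its two carbon-carbon bond orders while its atoms stay joined: C1-C3 drops to a single bond, and C8-C7 drops to a single bond.

What sits at the reacting carbons? One ethyl group and one hydrogen stand on C1, and one ethyl group and one hydrogen stand on C8. In the product, each of C1 and C8 is a stereocentre, with its configuration as drawn.

For both reaction energies the reactant side's energy is taken off the product side's: a difference between the separate, relaxed molecules of the two sides; everything here is at B3LYP-D3(BJ)/def2-SVP in the gas phase, the geometries and harmonic frequencies too; in this class two molecules become one; 298.15 K, every species an ideal gas at 1 atm. The correction of this step is +16.8 kcal/mol: its reaction energy is -30.5 kcal/mol in electronic energy and -13.7 kcal/mol in free energy. The entropy term alone comes to +14.1 kcal/mol: the product is one molecule where two moved and turned freely, and that motion is now vibration; zero-point energy and thermal enthalpy make up the other +2.7 kcal/mol of the correction. Whatever the class, over 22,021 computed steps in which two molecules become one, the largest with 28 non-hydrogen atoms, around a median of +18.1 kcal/mol, four in five of the corrections lie from +16.1 kcal/mol to +19.7 kcal/mol; without a class to go by, the estimate is the electronic reaction energy plus 18.1 kcal/mol, give or take 2.0 kcal/mol. The margin is too narrow for some kinds of joining, though, whose correction is only about 15 kcal/mol. For the 52 steps counted in this class alone the correction has a median of +16.6 kcal/mol and spans +15.8 kcal/mol to +17.3 kcal/mol in four cases of five; the step told here stands inside that range. The reaction energy in free energy of a further step of this class is estimated by its electronic reaction energy plus 16.6 kcal/mol, the margin being 0.8 kcal/mol, as far as that range reaches from the median; it is the correction's spread that the margin measures: how accurate the reaction energy is at this level is another matter. The coarser rule, worked on this step, gives -12.4 kcal/mol where the calculation has -13.7 kcal/mol: 1.3 kcal/mol apart, inside the coarser rule's margin of 2.0 kcal/mol. With the class known, -30.5 kcal/mol plus 16.6 kcal/mol comes to -13.9 kcal/mol, which leaves 0.2 kcal/mol to the computed -13.7 kcal/mol, inside the class's margin of 0.8 kcal/mol; the nearer estimate is the class's.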